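Can you walk me through how this bridged lactone comes apart into carbon dioxide and a benzene ring?

Gladly. We begin with the drawing, reading it from left to right: `COC(=O)[C:1]1=[CH:3][C@@H:6]2[C:11](=O)[O:5][C@H:10]1[C:4](c1cccs1)=[CH:8]2>>COC(=O)[c:1]1[cH:3][cH:6][cH:8][c:4](-c2cccs2)[cH:10]1.O=[C:11]=[O:5]`.

In the reactant, C6 and C10 are the two bridgehead carbons, and each carries one hydrogen. C6 holds the carbonyl carbon C11, C10 holds the ring oxygen O5, and C11 is bonded to O5, so a two-atom lactone bridge spans the six-membered carbon ring C1, C3, C6, C8, C4, C10. Next to C10 stand two substituted carbons: C1 carries the methyl ester group and C4 carries the thienyl ring. Next to C6 stand C3 and C8, which each carry one hydrogen. The ring has two double bonds, C3-C1 and C8-C4, and each of them has one end on a substituted carbon.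

On the right of the arrow, the same six carbons form a benzene ring, with C10 between the two substituted carbons, and C11 and O5 have left as carbon dioxide. Two bonds break, C6-C11 and C10-O5. The ester group and the thienyl ring hold neither of them. O5-C11 rises to a double bond in the departing molecule.

As drawn, from left to right, this step is a retro-Diels-Alder loss of carbon dioxide from the bicyclic adduct of a 2-pyrone and an alkyne.

Two conventions will keep the numbers clear as we walk along the path. Unless something else is named, an energy here is an electronic energy at B3LYP-D3(BJ)/def2-SVP in the gas phase, and a barrier is counted from the minimum at the reactant end of the path. By bond order is meant the Wiberg bond order in the IAO basis, by charge the IAO charge. The path has a single stage.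

Now watch C6 and C10, where the bridge is attached: at 2% of the stretch of the path in which the bonds change the electronic energy at B3LYP-D3(BJ)/def2-SVP in the gas phase is 4.6 kcal/mol above the minimum at the reactant end of the path, with C6-C11 at 1.58 Å (bond order 0.86), C10-O5 at 1.57 Å (0.83).

Where does the transition state lie? The transition state lies at 36% of the stretch of the path in which the bonds change.

How high is it? The calculation finds a barrier in electronic energy above the minimum at the reactant end of the path at B3LYP-D3(BJ)/def2-SVP in the gas phase that comes to 16.0 kcal/mol. Right beside it stands a barrier in electronic energy above the minimum at the reactant end of the path at ωB97M-V/def2-TZVP//B3LYP-D3(BJ)/def2-SVP in the gas phase that comes to 20.3 kcal/mol.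

How far have the bond changes come there? Judged by how far the bond changes have come at the transition state, 41% on average (under 40% early, over 60% late), the transition state is central; the per cent of the stretch says where it lies on the way, which is another measure.

Look again at C6-C11 and C10-O5 at that point: at 36% of the stretch of the path in which the bonds change the electronic energy at B3LYP-D3(BJ)/def2-SVP in the gas phase is 16.0 kcal/mol above the minimum at the reactant end of the path, with C6-C11 at 1.79 Å (bond order 0.60), C10-O5 at 1.90 Å (0.47).

At 36% of that stretch the path is not yet at its end: the energy there lies 66.6 kcal/mol above the minimum at the product end of the path. The step as a whole comes with a -50.6 kcal/mol reaction energy in electronic energy between the minima at the two ends of the path at B3LYP-D3(BJ)/def2-SVP in the gas phase.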